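Which bonds does the step `C[Se@@:9](=[O:1])[C:5](C)(C)[CH2:8]c1ccco1>>C[Se:9][OH:1].C[C:5](C)=[CH:8]c1ccco1` make and break, and what stands on each side of it? The step drawn here, read from left to right, is a selenoxide syn elimination.

H8-O1 forms, and H8-C8 and C5-Se9 break. C8-C5 rises to a double bond. O1 and C5 are both bonded to Se9, and C5 is bonded to C8: the hydrogen and the selenium leave neighbouring carbons, and H8 passes from C8 to O1.

The left side is a single molecule. Se9 carries a methyl group, the doubly bonded O1 and C5, and the drawing gives it a defined configuration. C5 carries two methyl groups besides Se9 and C8. C8 is a methylene carbon: it bears H8, a second hydrogen and a furan ring, attached through the ring carbon next to the ring oxygen. The furan is a five-membered ring with one oxygen atom.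

The right side holds two separate molecules. One is a selenenic acid, in which Se9 is singly bonded to O1 and O1 bears the former H8; its drawing has no configuration mark at Se9. The other is an alkene: C5 bears two methyl groups, and C8 bears the furan ring and the remaining hydrogen.

Reaction energies are differences between the separate, relaxed molecules of the two sides; the two levels differ in how the energy is computed, not in the structures: the geometries are those of B3LYP-D3(BJ)/def2-SVP; the energies are electronic, in the gas phase. This step's reaction energy reads -1.5 kcal/mol at M06-2X/def2-TZVP and 0.3 kcal/mol at ωB97M-V/def2-TZVP: a shift of +1.8 kcal/mol; so the reaction energy changes sign with the level. For this class (151 counted steps), the median shift is +1.0 kcal/mol and eight of ten fall between +0.6 kcal/mol and +1.5 kcal/mol; this step is not among those counted; it lies over that span. For a further step in this class, the class's rule gives that step's reaction energy at ωB97M-V/def2-TZVP as the one at M06-2X/def2-TZVP plus 1.0 kcal/mol; 0.5 kcal/mol is the margin (how far that span reaches from its median); what the margin covers is the shift's spread among the counted steps, not the error of either level. Applied to this step, the rule turns -1.5 kcal/mol into -0.5 kcal/mol (plus 1.0 kcal/mol); the value computed at ωB97M-V/def2-TZVP is 0.3 kcal/mol; the two values lie 0.8 kcal/mol apart, outside the margin; taken over unchanged, the value at M06-2X/def2-TZVP would lie 1.8 kcal/mol from the one at ωB97M-V/def2-TZVP.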